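What does the molecule on the left of `CC(=O)O[CH2:3][C:6]1([Se@@:4](C)=[O:9])CCCC1>>CC(=O)O[CH:3]=[C:6]1CCCC1.C[Se:4][OH:9]` become, and which bonds change between its named atoms?

C3 is a methylene carbon: it bears the acetate ester through the ester's single-bonded oxygen, and it carries two hydrogens, H3 among them. Its neighbour C6 is a quaternary carbon, bonded to C3, to Se4 and to two carbons of a carbocycle. That carbocycle has five members, all of them carbon. Se4 carries a methyl group and the oxygen O9, drawn with a double bond, and it is a stereocentre as drawn. The step drawn here, read from left to right, is a selenoxide syn elimination.

C6 itself carries no hydrogen. The two ring carbons bonded to C6 carry hydrogens as well as C3 does, and the hydrogen that the drawing takes is H3 on C3. H3-C3 and C6-Se4 break, and H3-O9 forms on the oxygen that Se4 carries. C3-C6 rises to a double bond. In `CC(=O)O[CH:3]=[C:6]1CCCC1` this new double bond stands outside the ring at C6, and C3 now bears one hydrogen beside the acetate oxygen. The second product, `C[Se:4][OH:9]`, is a separate molecule: Se4 bears its methyl group and O9 by single bonds, and O9 bears the former H3.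

In this class one molecule passes through the saddle point; level, geometries and harmonic frequencies: B3LYP-D3(BJ)/def2-SVP; an ideal gas, 298.15 K, 1 atm; barriers count from the reactant at its lowest located minimum. Zero-point energy, thermal enthalpy and entropy all change on the way up; the first two changes, and minus the temperature times the third, make the electronic barrier a free energy of activation. The electronic barrier of this step, 21.7 kcal/mol, becomes 18.2 kcal/mol in free energy: the correction amounts to -3.5 kcal/mol. The corrections of 158 counted steps of the class have a median of -3.6 kcal/mol; four fifths lie from -4.4 kcal/mol to -2.9 kcal/mol; the step told here lies inside that range. The class's lesson for a further step: electronic barrier less 3.6 kcal/mol for the barrier in free energy; a margin of 0.8 kcal/mol covered at least four in five counted steps. Tried on this step: 21.7 kcal/mol with 3.6 kcal/mol taken off comes to 18.1 kcal/mol; the calculation gives 18.2 kcal/mol: 0.1 kcal/mol off, inside the margin. B3LYP-D3(BJ)/def2-SVP puts this step's electronic barrier too low: on the same geometries ωB97M-V/def2-TZVP gives 31.1 kcal/mol.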